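Notes to self, on one ring and its two ways of coming apart. The starting structure is `C[C:9]1=[C:1](c2ccccc2F)[CH2:2][O:5][S@:8](=O)[CH2:6]1`, a six-membered ring made of C9, C1, C2, O5, S8 and C6. C9 carries a methyl group and C1 carries an ortho-fluorophenyl group, and these two carbons share the double bond of this ring. C2 is a methylene carbon between C1 and O5. C6 is a methylene carbon between C9 and S8. S8 has O5 and C6 as ring neighbours, plus a doubly bonded oxygen outside the ring. So each end of the double bond holds a substituent and has a methylene next door, and each methylene has a heteroatom on its far side.

The reaction as drawn is `C[C:9]1=[C:1](c2ccccc2F)[CH2:2][O:5][S@:8](=O)[CH2:6]1>>C[C:9]([C:1](c1ccccc1F)=[CH2:2])=[CH2:6].O=[S:8]=[O:5]`. Two bonds break: C6-S8 and C2-O5. With both gone, S8 leaves with its two oxygens as `O=[S:8]=[O:5]`, sulfur dioxide. The carbon skeleton remains as the diene `[CH2:6]=[C:9](C)[C:1](=[CH2:2])c1ccccc1F`. In the drawing, C6-C9 rises to a double bond. C1-C2 rises to a double bond as well. C9-C1 drops to a single bond, and O5-S8 rises to a double bond.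

So the bonds give no fork at all: both paths break the same two bonds and end at the same two molecules. The fork lies in the name. On each path the reacting atoms form a ring of six atoms at the transition state, and one path goes by exo, the other by endo. What separates two paths with identical bond changes?

The forecaster reasoned that the sulfinyl oxygen would lean over the forming diene on the endo path. It reasoned that the sulfur and this oxygen could steady the loosened C2-O5 and C6-S8 bonds there. The forecaster judged that the exo path would lose this help. The forecaster judged that the methyl group on C9 and the aryl ring on C1 would trim the endo advantage. The forecaster expected that the endo transition state would lie lower, and it guessed a size for the gap.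

Convention for everything below: energies are given in electronic energy at ωB97M-V/def2-TZVP//B3LYP-D3(BJ)/def2-SVP in the gas phase, unless something else is named, and a barrier is counted from the reactant at its lowest located minimum. The blind forecast that the endo path would have the lower barrier holds: the barrier in electronic energy above the reactant at its lowest located minimum at ωB97M-V/def2-TZVP//B3LYP-D3(BJ)/def2-SVP in the gas phase on the exo path, 26.4 kcal/mol, is higher than that on the endo path, 23.3 kcal/mol. On the size of the gap, the blind forecast of 1.5 kcal/mol for the gap by which the endo path would lie below the other, both barriers taken in electronic energy above the reactant at its lowest located minimum at ωB97M-V/def2-TZVP//B3LYP-D3(BJ)/def2-SVP in the gas phase, came out 1.6 kcal/mol too small, which counts as a hit.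

Written as a difference between the two paths, the barrier in electronic energy above the reactant at its lowest located minimum at ωB97M-V/def2-TZVP//B3LYP-D3(BJ)/def2-SVP in the gas phase of the endo path lies 3.1 kcal/mol below that of the exo path. The endo path is favoured over the exo path, of the paths computed.

Next question for these notes: what do the two transition states look like beside each other? One definition to keep in mind for that comparison: by bond order is meant the Wiberg bond order in the IAO basis, by charge the IAO charge, at B3LYP-D3(BJ)/def2-SVP. How far along its path does each transition state lie? In the calculation, the transition state is central in both paths.

And the two bonds that break, with the atoms at their ends? Set side by side, the two paths are about the same in the share of its change in bond order that C6-S8 has made, the share of its change in bond order that C2-O5 has made, the charge on C6, the charge on C2 and the charge on O5, all at the transition state.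

That leaves S8, the atom that departs in the small molecule. At the two saddle points, the charge on S8 at the exo transition state, 1.24 e, is more negative than that at the endo transition state, 1.27 e.

Both paths share their end points as drawn, so the reaction energy is worth writing down as well. For the overall step, the reaction energy in electronic energy between the separate, relaxed molecules of the two sides at ωB97M-V/def2-TZVP//B3LYP-D3(BJ)/def2-SVP in the gas phase on the exo path, 11.0 kcal/mol, and that on the endo path, 11.0 kcal/mol, are about the same.

One more pair of barriers goes in these notes, from the level used for the geometries: the barrier in electronic energy above the reactant at its lowest located minimum at B3LYP-D3(BJ)/def2-SVP in the gas phase on the exo path, 20.8 kcal/mol, is higher than that on the endo path, 18.5 kcal/mol.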